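`COC(=O)c1ccc(/[CH:3]=[CH:2]/[O:1][CH2:8][C:5]#[CH:4])cc1`

A: Two bonds have to change by name: C3-C4 has to form and O1-C8 has to break. Here is the reaction as drawn: `COC(=O)c1ccc(/[CH:3]=[CH:2]/[O:1][CH2:8][C:5]#[CH:4])cc1>>COC(=O)c1ccc([C@H:3]([CH:4]=[C:5]=[CH2:8])[CH:2]=[O:1])cc1`

B: Walk me through the left side. What is joined to what?

A: O1 carries two carbons. On one side stands C2, doubly bonded to C3, and C3 bears the benzene ring, with the methyl ester group at the opposite ring position. On the other side stands the methylene carbon C8, which is joined to C5. C5 and C4 are the two carbons of the triple bond, and C4 is its terminal carbon.

B: And the right side?

A: C3 now holds the ring, C2 and C4, and C2 is an aldehyde carbon. C2-O1 rises to a double bond and C3-C2 drops to a single bond. C8-C5 rises to a double bond and C5-C4 goes from triple to double, so C4, C5 and C8 make up an allene. The ester group and the ring are drawn alike on both sides. As drawn, from left to right, this step is a propargyl Claisen-type [3,3]-sigmatropic rearrangement to an allene. At the transition state the reacting atoms form a ring of six atoms: O1, C2, C3, C4, C5 and C8.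

B: Then we need terms for energies and bond orders.

A: Unless something else is named, an energy here is an electronic energy at B3LYP-D3(BJ)/def2-SVP in the gas phase, and a barrier is counted from the minimum at the reactant end of the path. In the same way, the bond orders are of Wiberg's kind, in the IAO basis and the charges are IAO charges.

B: Where do C3-C4 and O1-C8 stand at the opening of the stretch in which they change?

A: At 2% of the stretch of the path in which the bonds change the electronic energy at B3LYP-D3(BJ)/def2-SVP in the gas phase is 15.3 kcal/mol above the minimum at the reactant end of the path, with C3-C4 at 2.62 Å (bond order 0.04), O1-C8 at 1.47 Å (0.88).

B: Where does the transition state lie?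

A: The transition state comes at 38% of the stretch of the path in which the bonds change.

B: How far have the bond changes come there?

A: Judged by how far the bond changes have come at the transition state, 39% on average (under 40% early, over 60% late), the transition state is early; the per cent of the stretch says where it lies on the way, which is another measure.

B: How high does it stand?

A: The calculation gives a barrier in electronic energy above the minimum at the reactant end of the path at B3LYP-D3(BJ)/def2-SVP in the gas phase that comes to 26.4 kcal/mol. Beside it stands a barrier in electronic energy above the minimum at the reactant end of the path at ωB97M-V/def2-TZVP//B3LYP-D3(BJ)/def2-SVP in the gas phase that comes to 30.6 kcal/mol. Along the path the bonds change in one stage.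

B: What do C3-C4 and O1-C8 look like past the transition state?

A: At 74% of the stretch of the path in which the bonds change the electronic energy at B3LYP-D3(BJ)/def2-SVP in the gas phase is 9.5 kcal/mol above the minimum at the reactant end of the path, with C3-C4 at 1.80 Å (bond order 0.76), O1-C8 at 2.22 Å (0.10). The point at 74% of that stretch is not the path's end: its energy stands 29.1 kcal/mol above the minimum at the product end of the path. The step has a reaction energy of -19.6 kcal/mol in electronic energy between the minima at the two ends of the path at B3LYP-D3(BJ)/def2-SVP in the gas phase.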